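`N/[CH:5]=[CH:7]/[CH:8]=[O:3]`

Four atoms form the ring at the transition state: C5, C7, C8 and O3. I write the step out for the hydrogen member: `N/[CH:5]=[CH:7]/[CH:8]=[O:3]>>N[CH:5]1[O:3][CH:8]=[CH:7]1`. O3 sits at one end of the chain. C5 sits three bonds away from it and carries an amino group. I go round the ring one bond at a time. C5-O3 forms. C5-C7 drops to a single bond. C8-C7 rises to a double bond. C8-O3 drops to a single bond. That is the whole step, and the drawn product is a four-membered ring.

Now the change. In the hydrogen member, C8 carries a hydrogen. In the amino member, `N/[CH:5]=[CH:7]/[C:8](N)=[O:3]`, C8 carries an amino group. I check the rest of the two structures and find nothing else that differs. The step for this member is `N[C:8](=[O:3])/[CH:7]=[CH:5]/N>>N[C:8]1=[CH:7][C@@H:5](N)[O:3]1`. The new group sits directly on a reacting atom. Two of the four changing bonds end on C8.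

I have two questions. What does this group do to the barrier? And what does each transition state look like?

I take the barrier now, and for that I need energies. Unless something else is named, an energy here is an electronic energy at ωB97M-V/def2-TZVP on geometries from B3LYP-D3(BJ)/def2-SVP in the gas phase, and a barrier is counted from the minimum at the reactant end of the path. For the swap of groups on C8, going from the hydrogen member to the amino member raises the barrier in electronic energy above the minimum at the reactant end of the path at ωB97M-V/def2-TZVP//B3LYP-D3(BJ)/def2-SVP in the gas phase by 5.7 kcal/mol, from 35.7 kcal/mol to 41.4 kcal/mol.

On to the transition states. I start with C5-O3, the bond that forms. Its O3 end is bonded to C8, the atom with the group. How long is it in each member? C5-O3 at the transition state of the hydrogen member, 1.94 Å, is longer than that bond at the transition state of the amino member, 1.87 Å.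

I want bond orders too. By bond order is meant the Wiberg bond order in the IAO basis, at B3LYP-D3(BJ)/def2-SVP. How far has C5-O3 come in each member? The share of its change in bond order that C5-O3 has made at the transition state of the amino member, 62%, is larger than that at the transition state of the hydrogen member, 52%.

I move from that bond to the whole path. Where does each transition state sit along it? The transition state of the hydrogen member is central, and the transition state of the amino member is late.

Where does each step end? The reaction energy in electronic energy between the minima at the two ends of the path at ωB97M-V/def2-TZVP//B3LYP-D3(BJ)/def2-SVP in the gas phase for the amino member, 37.0 kcal/mol, is higher than that for the hydrogen member, 28.1 kcal/mol.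

One question remains. Does the C5-O3 distance at the transition state go along with the barrier here?

In this pair the lower barrier in electronic energy above the minimum at the reactant end of the path at ωB97M-V/def2-TZVP//B3LYP-D3(BJ)/def2-SVP in the gas phase goes with the longer C5-O3 distance at the transition state.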